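`[CH:9]#[N+:3][CH2-:6].C[Si](C)(C)[C:1]#[CH:7]>>C[Si](C)(C)[C:1]1=[CH:7][CH:9]=[N:3][CH2:6]1`

`[CH:9]#[N+:3][CH2-:6].COC[C:1]#[CH:7]>>COC[C:1]1=[CH:7][CH:9]=[N:3][CH2:6]1`

As drawn, from left to right, either reaction is a 1,3-dipolar cycloaddition of a nitrile ylide to an alkyne.

One swap separates the two drawings: the trimethylsilyl member has a trimethylsilyl group on C1, attached through silicon, and the methoxymethyl member has a methoxymethyl group on C1, attached through its methylene carbon. The nitrile ylide is the same molecule in both: C9 carries one hydrogen and is triply bonded to the positively charged N3, which is bonded to the negatively charged methylene carbon C6. The other molecule is a terminal alkyne in both, with C1 triply bonded to C7 and the terminal hydrogen on C7. In each reaction two bonds form, C9-C7 and C6-C1, and no drawn bond breaks. The changed group therefore sits directly on a reacting atom, one that gains a bond. Each product is a neutral five-membered ring with one nitrogen. Its atoms run C1, C7, C9, N3, C6, with double bonds between C1 and C7 and between C9 and N3.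

Electronic energy and the level B3LYP-D3(BJ)/def2-SVP apply to every barrier here; each structure is the one optimised in the gas phase, with the solvent model added by a single-point calculation; gaps of 1.0 kcal/mol or less are left uncalled; for either member a barrier is the height above the separated molecules.

The trimethylsilyl member's barrier stands at 4.3 kcal/mol and the methoxymethyl member's at 5.4 kcal/mol in the gas phase: the trimethylsilyl member has the lower barrier, by 1.1 kcal/mol.

For the trimethylsilyl member the barrier in a conductor-like polarizable continuum model of acetonitrile is 6.5 kcal/mol, for the methoxymethyl member it is 7.1 kcal/mol: 0.6 kcal/mol apart, and so too close to call.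

The trimethylsilyl member's barrier moves by +2.2 kcal/mol from the gas phase to the conductor-like model of acetonitrile, the methoxymethyl member's by +1.7 kcal/mol; the gap between the two, counted as the methoxymethyl member's barrier less the trimethylsilyl member's, changes from +1.1 kcal/mol to +0.6 kcal/mol, by 0.5 kcal/mol.

Taking the counted pairs of the class together, 242 pairs of 245 reactions, 1.8 kcal/mol is the median size of a barrier's move and 0.4 kcal/mol that of a gap's; eight of ten gaps move by 0.8 kcal/mol or less; the order that is called in the gas phase, in 167 pairs, stands in the conductor-like model of acetonitrile in 154, is turned round in none and is too close to call in 13; the class's count takes in this pair too.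

With a further pair of the class in view, carry the gap over from the gas phase to the conductor-like model of acetonitrile unchanged and allow 0.8 kcal/mol, which covers eight cases of ten; a single barrier is another matter: its median move, 1.8 kcal/mol, is at least twice the gap's, 0.4 kcal/mol; how true the continuum model is lies outside these numbers.

The gap of this pair moves by 0.5 kcal/mol, which lies within the 0.8 kcal/mol that covers eight cases of ten; the trimethylsilyl member has the lower barrier in the gas phase; in the conductor-like model of acetonitrile the two are too close to call.

How often such an estimate holds was counted on some computed cases of the class; for further cases it may hold less often.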